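`CC(C)([C:7](C)=[O:5])[CH2:6][OH:3]`

Two bonds have to be made and two broken: C7-H6 forms, O5-H3 forms, C6-H6 breaks and O3-H3 breaks, all between the named atoms of `CC(C)([C:7](C)=[O:5])[CH2:6][OH:3]>>CC(C)([CH:7](C)[OH:5])[CH:6]=[O:3]`. A class here gathers steps in which the same bonds change; in this step a carbon-hydrogen bond forms, a hydrogen-oxygen bond forms, a carbon-hydrogen bond breaks, a hydrogen-oxygen bond breaks, a carbon-oxygen single bond becomes a double bond and a carbon-oxygen double bond becomes a single bond; its fellow members are steps that start from one molecule, from two public data sets, recomputed here. Of a structure only the changing bonds, and which of them have an atom in common, decide on membership; 10 non-hydrogen atoms is the largest member's size.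

What is the starting molecule? It is an open chain that holds a ketone and a primary alcohol. C7 is the ketone carbon: it carries O5 as its carbonyl oxygen, and a methyl group. C6 is the methylene carbon of the alcohol: it carries H6, a second hydrogen and O3, and O3 carries H3. An unlabelled quaternary carbon with two methyl groups of its own joins C7 to C6.

Where do the two hydrogens go? C6-H6 breaks and C7-H6 forms: H6 passes from C6 to C7. O3-H3 breaks and O5-H3 forms: H3 passes from O3 to O5. C6-O3 rises to a double bond and C7-O5 drops to a single bond. At the saddle point the reacting atoms C6, H6, C7, O5, H3 and O3 form a ring of six atoms.

What is new in the product? It is a hydroxy aldehyde: C6 now bears O3 as an aldehyde oxygen, and C7 bears the former H6 and a secondary hydroxyl group, O5 with the former H3.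

The geometries come from B3LYP-D3(BJ)/def2-SVP; the barriers, electronic energies in the gas phase, count from the minimum at the reactant end of the path.

This step's barrier is 56.7 kcal/mol at M06-2X/def2-TZVP and 56.4 kcal/mol at ωB97M-V/def2-TZVP: it moves by -0.3 kcal/mol. Among the 80 steps of its class computed alike the median move is -0.9 kcal/mol; between -1.5 kcal/mol and -0.3 kcal/mol lie eight of ten: this step lies at the upper edge of that span. The barrier at ωB97M-V/def2-TZVP of a next step computed alike is estimated by its barrier at M06-2X/def2-TZVP with the class's median added, give or take 0.6 kcal/mol: eight of ten or more of the counted steps lay inside. If nothing is added, this step's barrier at M06-2X/def2-TZVP is 0.3 kcal/mol off the one at ωB97M-V/def2-TZVP; the class's median added gives a sum of 55.8 kcal/mol, 0.6 kcal/mol away: within the allowance; here the barrier at M06-2X/def2-TZVP taken as it is lies nearer than the sum. This step is one of the 80 steps counted.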